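How high is the barrier for the step below, and how far does that number differ from level to level?

Start with what the drawing tells you. The reaction as drawn is `N#C[C:2]1(C#N)[CH2:5][N:7]1c1ccc(Br)cc1>>N#C[C-:2](C#N)[N+:7](c1ccc(Br)cc1)=[CH2:5]`. The molecule on the left contains a three-membered ring made of two carbons and one nitrogen. C2 carries two cyano groups, C5 is a methylene carbon, and N7 carries a phenyl ring with bromine at the para position. On the right, C2 has a formal negative charge, N7 has a formal positive charge, and C5 is a methylene end. So C2-C5 breaks, and N7-C5 rises to a double bond. As drawn, from left to right, this step is a ring opening of an aziridine to an azomethine ylide.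

The saddle point and the minima on both sides were optimised at B3LYP-D3(BJ)/def2-SVP. Every other level here is a single point on those structures. That leaves three questions for us. How high is the saddle point at the level of the geometry? What does each other level give for it? And what do these levels say about the two sides of the step?

What follows is electronic energy at B3LYP-D3(BJ)/def2-SVP in the gas phase wherever nothing else is named, with each barrier counted from the reactant at its lowest located minimum. For this step, the calculation arrives at a 24.5 kcal/mol barrier in electronic energy above the reactant at its lowest located minimum at B3LYP-D3(BJ)/def2-SVP in the gas phase. A single point on the same structures returns a 25.7 kcal/mol barrier in electronic energy above the reactant at its lowest located minimum at B3LYP/6-31G(d)//B3LYP-D3(BJ)/def2-SVP in the gas phase. The next single point brings a 28.1 kcal/mol barrier in electronic energy above the reactant at its lowest located minimum at PBE0-D3(BJ)/def2-SVP//B3LYP-D3(BJ)/def2-SVP in the gas phase. After that comes a 33.4 kcal/mol barrier in electronic energy above the reactant at its lowest located minimum at M06-2X/6-31G(d)//B3LYP-D3(BJ)/def2-SVP in the gas phase. Another single point gives a 31.0 kcal/mol barrier in electronic energy above the reactant at its lowest located minimum at ωB97X-D/def2-TZVP//B3LYP-D3(BJ)/def2-SVP in the gas phase. The series closes with a 32.6 kcal/mol barrier in electronic energy above the reactant at its lowest located minimum at ωB97M-V/def2-TZVP//B3LYP-D3(BJ)/def2-SVP in the gas phase.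

Now compare the open structure on the right with the ring on the left. The level of the geometry has a reaction energy in electronic energy between the separate, relaxed molecules of the two sides at B3LYP-D3(BJ)/def2-SVP in the gas phase that comes to -1.0 kcal/mol. Beside it stands a reaction energy in electronic energy between the separate, relaxed molecules of the two sides at B3LYP/6-31G(d)//B3LYP-D3(BJ)/def2-SVP in the gas phase that comes to 1.5 kcal/mol. Next comes a reaction energy in electronic energy between the separate, relaxed molecules of the two sides at PBE0-D3(BJ)/def2-SVP//B3LYP-D3(BJ)/def2-SVP in the gas phase that comes to 3.9 kcal/mol. The calculation continues with a reaction energy in electronic energy between the separate, relaxed molecules of the two sides at M06-2X/6-31G(d)//B3LYP-D3(BJ)/def2-SVP in the gas phase that comes to 8.6 kcal/mol. Then there is a reaction energy in electronic energy between the separate, relaxed molecules of the two sides at ωB97X-D/def2-TZVP//B3LYP-D3(BJ)/def2-SVP in the gas phase that comes to 5.4 kcal/mol. The series ends with a reaction energy in electronic energy between the separate, relaxed molecules of the two sides at ωB97M-V/def2-TZVP//B3LYP-D3(BJ)/def2-SVP in the gas phase that comes to 7.1 kcal/mol.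

Now we can set each barrier against the level of the geometry, taking the levels in the same order. To begin, in electronic energy in the gas phase, the change from B3LYP-D3(BJ)/def2-SVP to B3LYP/6-31G(d)//B3LYP-D3(BJ)/def2-SVP raises the barrier, counted from the reactant at its lowest located minimum, by 1.2 kcal/mol. Next, in electronic energy in the gas phase, the change from B3LYP-D3(BJ)/def2-SVP to PBE0-D3(BJ)/def2-SVP//B3LYP-D3(BJ)/def2-SVP raises the barrier, counted from the reactant at its lowest located minimum, by 3.6 kcal/mol. Turning to the third single point, in electronic energy in the gas phase, the change from B3LYP-D3(BJ)/def2-SVP to M06-2X/6-31G(d)//B3LYP-D3(BJ)/def2-SVP raises the barrier, counted from the reactant at its lowest located minimum, by 8.9 kcal/mol. For the fourth, in electronic energy in the gas phase, the change from B3LYP-D3(BJ)/def2-SVP to ωB97X-D/def2-TZVP//B3LYP-D3(BJ)/def2-SVP raises the barrier, counted from the reactant at its lowest located minimum, by 6.5 kcal/mol. Finally, in electronic energy in the gas phase, the change from B3LYP-D3(BJ)/def2-SVP to ωB97M-V/def2-TZVP//B3LYP-D3(BJ)/def2-SVP raises the barrier, counted from the reactant at its lowest located minimum, by 8.1 kcal/mol.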